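How do these two ketenes join into one ring, and how high is the climb on the way there?

Start with the drawings. In `[CH2:3]=[C:9]=O` the terminal carbon C3 carries two hydrogens and is doubly bonded to the central carbon C9, which holds the carbonyl oxygen. In `[O:7]=[C:5]=CC(F)(F)F` the central carbon C5 holds the oxygen O7, and the carbon next to C5 bears one hydrogen and the trifluoromethyl group. The product `O=[C:9]1[CH2:3]/[C:5](=C\C(F)(F)F)[O:7]1` has a four-membered ring. Walking round it, one passes C9, C3, C5 and O7. C9 keeps its carbonyl oxygen outside the ring, and C5 keeps a double bond to the carbon with the trifluoromethyl group. So two new bonds form, C3-C5 and C9-O7. In the same step, C3-C9 drops to a single bond and C5-O7 drops to a single bond.

The step drawn here, read from left to right, is a [2+2] cycloaddition of two ketenes to a 4-alkylidene beta-lactone (the diketene type).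

What might one make of these structures before any calculation? The forecaster reasoned that each ketene would be polarized, with an electrophilic central carbon and a nucleophilic terminal carbon. It expected C3 to attack C5. The forecaster judged that the trifluoromethyl group would make C5 the better electrophile of the two central carbons. From this it expected C3-C5 to form first and C9-O7 to close afterwards. It argued that a four-membered ring should allow no equal progress in both bonds. The forecaster pictured a zwitterion-like arrangement behind the first bond, with an acylium-like C9 and an enolate-like O7. It reasoned that the attraction between these two centres would keep pulling the system onward. A true intermediate should then have no chance to settle, so the forecaster expected a single stage through one transition state. That transition state should lie in a central position. The forecaster thought that the trifluoromethyl group would activate C5 and stabilize charge on O7. It expected the barrier to sit somewhat below that of the parent dimerization.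

Now we can walk along the computed path, and two conventions come first. Unless something else is named, an energy here is an electronic energy at B3LYP-D3(BJ)/def2-SVP in the gas phase, and a barrier is counted from the complex of the two partners. By bond order is meant the Wiberg bond order in the IAO basis.

Begin on the reactant side and look at the two pairs of atoms that the new bonds will join. At 3% of the stretch of the path in which the bonds change the electronic energy at B3LYP-D3(BJ)/def2-SVP in the gas phase is 7.5 kcal/mol above the complex of the two partners, with C3-C5 at 2.48 Å (bond order 0.11), C9-O7 at 2.83 Å (0.02).

Next comes the top of the climb. Where does it lie? The transition state comes at 48% of the stretch of the path in which the bonds change. And how high is it? For this transition state the calculation gives a barrier of 18.8 kcal/mol in electronic energy above the complex of the two partners at B3LYP-D3(BJ)/def2-SVP in the gas phase. A second calculation gives a barrier of 17.8 kcal/mol in electronic energy above the complex of the two partners at ωB97M-V/def2-TZVP//B3LYP-D3(BJ)/def2-SVP in the gas phase. The blind forecast of 23.0 kcal/mol for the barrier in electronic energy above the complex of the two partners at B3LYP-D3(BJ)/def2-SVP in the gas phase came out 4.2 kcal/mol too high.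

Now the place of this saddle point, judged from the bonds themselves. The blind forecast that the transition state would be central holds: judged by how far the bond changes have come, the transition state is central.

Do the two new bonds change together, or one after the other? To answer that, follow each bond on its own and note where it has covered the middle of its change. C3-C5 reaches half of its change at 35% of the stretch of the path in which the bonds change, and C9-O7 reaches half of its change at 71% of that stretch. Then look at the saddle point once more. C3-C5 is further along than C9-O7 at the transition state. The blind forecast that C3-C5 would change before C9-O7 along the path holds: along the path C3-C5 changes before C9-O7.

What remains is the profile of the whole path. On the number of stages, the forecast that the path would run in one stage holds: the path runs in one stage.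

Now cross to the other side of the saddle point and look again at the same two pairs of atoms. At 99% of the stretch of the path in which the bonds change the electronic energy at B3LYP-D3(BJ)/def2-SVP in the gas phase is 8.7 kcal/mol below the complex of the two partners, with C3-C5 at 1.51 Å (bond order 0.98), C9-O7 at 1.47 Å (0.87). At 99% of that stretch the path is not yet at its end: the energy there lies 15.3 kcal/mol above the minimum at the product end of the path. The whole step comes with a reaction energy in electronic energy between the minima at the two ends of the path at B3LYP-D3(BJ)/def2-SVP in the gas phase that comes to -24.0 kcal/mol.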